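Which groups sit on or next to the reacting atoms can be read off the reaction as drawn: `CC[C:2](=[O:1])/[C:6](OC(F)(F)F)=[C:5](/C)[O:3][SiH3:9]>>CC/[C:2]([O:1][SiH3:9])=[C:6](\OC(F)(F)F)[C:5](C)=[O:3]`.

As drawn, from left to right, this step is a 1,5-shift of a silyl group between the two oxygens of a silyl enol ether of a 1,3-dicarbonyl compound.

What is the reactant? C5 carries a methyl group and O3, and O3 carries the silyl group, with Si9 at its centre. C5 is joined by a double bond to C6, which bears a trifluoromethoxy group through that group's oxygen. C6 is also bonded to C2, the carbon of a ketone: C2 holds O1 by a double bond and carries an ethyl group.

What is the product? It is a second silyl enol ether of the same skeleton: C2, with its ethyl group, is now the enol carbon, and C5, with its methyl group, is the ketone carbon.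

Which bonds change? O1-Si9 forms and O3-Si9 breaks, as Si9 passes from O3 to O1. C2-C6 rises to a double bond, and C5-O3 rises to a double bond. O1-C2 drops to a single bond, and C6-C5 drops to a single bond.

The geometries are those optimised in the gas phase, and a solvent model enters by single-point energies on them; the level is B3LYP-D3(BJ)/def2-SVP throughout, and the kind of energy is electronic; every barrier is taken from the reactant at its lowest located minimum.

For this step a barrier of 4.5 kcal/mol in a conductor-like polarizable continuum model of acetonitrile stands beside one of 4.3 kcal/mol in the SMD (solvation model based on density) continuum model of acetonitrile: the change of model shifts the barrier by -0.2 kcal/mol.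

Looking at all 171 counted steps of this class, the median of the shifts is -0.2 kcal/mol, and -0.3 kcal/mol to -0.2 kcal/mol is the span of eight in ten; this step is one of the counted; it lies at the upper edge of that span.

As for a further step of this class, take 0.2 kcal/mol off its barrier in the conductor-like model of acetonitrile to estimate the one in the SMD model of acetonitrile; that estimate has a margin of 0.1 kcal/mol, the farthest that the span runs from its median; the margin is on the shift alone, not on how true either model is.

For the step at hand, 4.5 kcal/mol less 0.2 kcal/mol gives 4.3 kcal/mol, the very value computed in the SMD model of acetonitrile, to the tenth; the barrier in the conductor-like model of acetonitrile, left as it is, lies 0.2 kcal/mol from the value computed in the SMD model of acetonitrile.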